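In `CCC[S@@:2](=O)[O:4][CH2:9][CH:3]=[C:1](C)C>>CCC[S:2](=O)(=[O:4])[C:1](C)(C)[CH:3]=[CH2:9]` one new bond has to be made, C1-S2, and one has to be broken, C9-O4. The step drawn here, read from left to right, is a [2,3] rearrangement of an allyl sulfinate to an allyl sulfone. In the reactant, S2 carries the propyl chain, a doubly bonded oxygen and O4. O4 is joined to C9, C9 to C3, and C3 to C1 by a double bond, and C1 carries two methyl groups. In the product, C1 is joined to S2 and still carries both methyl groups. C1-C3 drops to a single bond, C3-C9 rises to a double bond, and O4-S2 rises to a double bond. At the saddle point the reacting atoms form a ring of five atoms.

That saddle point and the minima on both sides were optimised at B3LYP-D3(BJ)/def2-SVP, and each of the other levels here is a single point on those geometries. How high does the saddle point stand above the reactant? How far does that number differ from level to level? And what does the reaction energy come to at each of them?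

Here the level is B3LYP-D3(BJ)/def2-SVP in the gas phase, energies are told in electronic energy and a barrier is measured from the reactant at its lowest located minimum, save where something else is named.

The shifts come ahead of the barriers. Two of the other levels share one basis set, and they are taken up first. Going from B3LYP-D3(BJ)/def2-SVP to B3LYP/6-31G(d)//B3LYP-D3(BJ)/def2-SVP, in electronic energy in the gas phase, raises the barrier, counted from the reactant at its lowest located minimum, by 1.8 kcal/mol. For the second of this pair, going from B3LYP-D3(BJ)/def2-SVP to B3LYP-D3(BJ)/6-31G(d)//B3LYP-D3(BJ)/def2-SVP, in electronic energy in the gas phase, moves the barrier, counted from the reactant at its lowest located minimum, by 0.6 kcal/mol: the two values count as about the same. The next level keeps the functional of the geometry and changes the basis set alone. In the calculation, going from B3LYP-D3(BJ)/def2-SVP to B3LYP-D3(BJ)/def2-TZVP//B3LYP-D3(BJ)/def2-SVP, in electronic energy in the gas phase, lowers the barrier, counted from the reactant at its lowest located minimum, by 6.2 kcal/mol. The last level has a different functional and a different basis set. Here, going from B3LYP-D3(BJ)/def2-SVP to M06-2X/6-311+G(d,p)//B3LYP-D3(BJ)/def2-SVP, in electronic energy in the gas phase, raises the barrier, counted from the reactant at its lowest located minimum, by 7.1 kcal/mol.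

Now the barriers themselves, in the same order of levels. The starting value is a barrier of 31.7 kcal/mol above the reactant at its lowest located minimum, in electronic energy at B3LYP-D3(BJ)/def2-SVP in the gas phase. The pair that shares a basis set has a barrier of 33.5 kcal/mol above the reactant at its lowest located minimum, in electronic energy at B3LYP/6-31G(d)//B3LYP-D3(BJ)/def2-SVP in the gas phase and a barrier of 31.1 kcal/mol above the reactant at its lowest located minimum, in electronic energy at B3LYP-D3(BJ)/6-31G(d)//B3LYP-D3(BJ)/def2-SVP in the gas phase. The remaining two computed values are a barrier of 25.5 kcal/mol above the reactant at its lowest located minimum, in electronic energy at B3LYP-D3(BJ)/def2-TZVP//B3LYP-D3(BJ)/def2-SVP in the gas phase and a barrier of 38.8 kcal/mol above the reactant at its lowest located minimum, in electronic energy at M06-2X/6-311+G(d,p)//B3LYP-D3(BJ)/def2-SVP in the gas phase.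

The two ends of the step remain to be compared, level by level, in that order again. The calculation starts from a reaction energy of 2.4 kcal/mol between the reactant and the product, each at its lowest located minimum, in electronic energy at B3LYP-D3(BJ)/def2-SVP in the gas phase. The pair that shares a basis set has a reaction energy of 3.8 kcal/mol between the reactant and the product, each at its lowest located minimum, in electronic energy at B3LYP/6-31G(d)//B3LYP-D3(BJ)/def2-SVP in the gas phase and a reaction energy of 0.7 kcal/mol between the reactant and the product, each at its lowest located minimum, in electronic energy at B3LYP-D3(BJ)/6-31G(d)//B3LYP-D3(BJ)/def2-SVP in the gas phase. The remaining two computed values are a reaction energy of -9.2 kcal/mol between the reactant and the product, each at its lowest located minimum, in electronic energy at B3LYP-D3(BJ)/def2-TZVP//B3LYP-D3(BJ)/def2-SVP in the gas phase and a reaction energy of 0.3 kcal/mol between the reactant and the product, each at its lowest located minimum, in electronic energy at M06-2X/6-311+G(d,p)//B3LYP-D3(BJ)/def2-SVP in the gas phase. Outside that comparison, ωB97M-V/def2-TZVP, which benchmarks usually find more accurate, gives this step a barrier of 33.7 kcal/mol and a reaction energy of -10.7 kcal/mol on the same geometries. In electronic energy the step is therefore downhill, not uphill.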